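Let us begin by reading the step as it is drawn: `C/[CH:3]=[CH:2]/[CH2:4][CH2:9]/[CH:1]=[CH:7]/c1ccccc1Cl>>C[C@H:3]([CH:2]=[CH2:4])[C@@H:7](c1ccccc1Cl)[CH:1]=[CH2:9]`.

The forecaster pictured one concerted passage through a boat-shaped ring of six atoms. The step drawn here, read from left to right, is a Cope rearrangement.

Read the labels with me before going further. C3 carries a methyl group and C7 carries a chlorophenyl group, with the chlorine on the ring carbon next to the point of attachment. C4 and C9 are the two methylene carbons at the centre of the chain. C4-C9 breaks and C3-C7 forms. C2-C4 and C9-C1 each rise to a double bond, while C3-C2 and C1-C7 each drop to a single bond. You can see that each half of the product ends in a vinyl group.

So what did the forecaster make of the substituents? The forecaster reasoned that the aryl group on C7 would conjugate with the fragment C9-C1-C7 at the transition state. That should lower the barrier a little and push the geometry toward a more dissociated one. The methyl group on C3 was thought to add only a small stabilization. The chlorine near C7 should discourage close approach in the boat. The forecaster concluded that the forming bond C3-C7 would be the longer of the two changing bonds.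

And where on the path should the saddle point lie? The forecaster judged the step to be roughly thermoneutral, with the product mildly disfavoured. It concluded that the transition state should be central, with bond making and bond breaking about equally advanced.

How high should the pass be? The forecaster assumed a parent value for a boat path and took a little off for the aryl group. From all this it expected definite values for the barrier and for the two lengths.

Now the calculation takes over, and you can go through the same questions one at a time. Start with the bond that forms. The computed path has C3-C7 at 1.57 Å at the product end of the path and C3-C7 at 2.35 Å at the transition state. The forecast of 2.35 Å for C3-C7 is exactly the calculated value and counts as a hit.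

And the bond that breaks? The optimised path has C4-C9 at 1.55 Å at the reactant end of the path and C4-C9 at 2.43 Å at the transition state. The forecast of 2.10 Å for C4-C9 is 0.33 Å shorter than the calculated value. The guess that C3-C7 would be the longer of the two bonds at the transition state does not hold.

Lengths are one yardstick, and here is the convention for the next one: bond orders are Wiberg bond orders in the IAO basis and charges are IAO charges, at B3LYP-D3(BJ)/def2-SVP. What do you find at the saddle point? It carries a C3-C7 bond order of 0.33 at the transition state and a C4-C9 bond order of 0.27. The outer pair of the shifting bonds has a C2-C4 bond order of 1.55 and a C9-C1 bond order of 1.58. The inner pair has a C3-C2 bond order of 1.41 and a C1-C7 bond order of 1.36.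

How far has each of the two main bonds come? C3-C7 has covered 35% of the way to its product bond order, and C4-C9 has covered 73% of the way to its product bond order. Bond breaking is thus further ahead of bond making than in the forecast, which had them about equally advanced. On average the two forming and breaking bonds stand at 54% of their change in bond order. The blind forecast that the transition state would be central holds: the saddle point is central. At the transition state, C4-C9 is further along than C3-C7, and along the path C4-C9 changes before C3-C7. Along the path the bonds change in one stage.

That leaves the energies, and you need their convention: energies are given in electronic energy at PBE0-D3(BJ)/def2-TZVP//B3LYP-D3(BJ)/def2-SVP in the gas phase and a barrier is counted from the reactant at its lowest located minimum, unless something else is named. The transition state computed for this step is a boat. What separates the two ends of the step? The calculation places a reaction energy of 8.1 kcal/mol between the reactant and the product, each at its lowest located minimum, in electronic energy at PBE0-D3(BJ)/def2-TZVP//B3LYP-D3(BJ)/def2-SVP in the gas phase. At this level the step is further uphill than the roughly thermoneutral one that the forecaster expected.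

And how high is the pass between them? The computed profile has a 41.8 kcal/mol barrier above the reactant at its lowest located minimum, in electronic energy at PBE0-D3(BJ)/def2-TZVP//B3LYP-D3(BJ)/def2-SVP in the gas phase. The blind forecast of 36.0 kcal/mol for the barrier in electronic energy above the reactant at its lowest located minimum at PBE0-D3(BJ)/def2-TZVP//B3LYP-D3(BJ)/def2-SVP in the gas phase lies 5.8 kcal/mol under the calculated value.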